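`O=[S:1]1(=O)[CH2:6][C:4](C(F)(F)F)=[CH:5][C@H:3]1c1ccccc1>>O=[S:1]=O.FC(F)(F)[C:4](=[CH2:6])/[CH:5]=[CH:3]\c1ccccc1`

`O=[S:1]1(=O)[CH2:6][C:4](F)=[CH:5][C@H:3]1c1ccccc1>>O=[S:1]=O.F[C:4](=[CH2:6])/[CH:5]=[CH:3]\c1ccccc1`

The two reactions shown share their class: either one, taken from left to right as drawn, is a cheletropic loss of sulfur dioxide from a 3-sulfolene to a diene.

Same in both reactions: the left-hand side is one molecule, a five-membered ring with a sulfur atom in it. Going round, the ring runs S1, C3, C5, C4, C6 and back to S1. S1 carries two oxygens, C3 carries the phenyl group, and C6 is a methylene. The right-hand side is two molecules, sulfur dioxide and an open-chain diene. S1 and its two oxygens make up the sulfur dioxide.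

Gone on the right: C6-S1 and C3-S1, so the ring is open and the diene holds no sulfur. Among the carbons, C6-C4 rises to a double bond, C5-C3 rises to a double bond, and C4-C5 drops to a single bond. No pair of atoms is newly joined on the right.

One group is changed. The trifluoromethyl member has a trifluoromethyl group on C4, bonded through its carbon; the fluoro member has a fluorine atom on C4. On the left, C4 is a ring carbon of the C4-C5 double bond. The group therefore sits on an atom whose bonds change, next to C6, and two bonds from S1 and from C3. On the right, C4 is the inner diene carbon that bears the group, between the methylene end C6 and C5, and C3 with its phenyl group stands two bonds from it.

The structures of reactants and products were optimised once, at B3LYP-D3(BJ)/def2-SVP, and their harmonic frequencies come from that level too; the level B3LYP-D3(BJ)/def2-SVP and the gas phase are common to the four reaction energies; a reaction energy is, for both members, the difference between the separate, relaxed molecules of the two sides, left-hand side subtracted from right-hand side; lower means further towards the negative; at 1.0 kcal/mol or less apart, two reaction energies are too close to call; free energy is meant at 298.15 K, with each molecule as an ideal gas at 1 atm; two product molecules have more free motion than the one reactant had, and only the free energy counts that gain of entropy.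

The trifluoromethyl member has a reaction energy of 9.5 kcal/mol in electronic energy, the fluoro member one of 5.5 kcal/mol: the fluoro member is lower in reaction energy by 4.0 kcal/mol.

The reaction energies in free energy are -6.8 kcal/mol (the trifluoromethyl member) and -10.8 kcal/mol (the fluoro member); the fluoro member's reaction energy is the lower of the two, by 4.0 kcal/mol.

The difference, the fluoro member's reaction energy less the trifluoromethyl member's, is what a formal exchange would cost or give: the fluoro member's reaction forwards together with the trifluoromethyl member's backwards.

The step from electronic energy to free energy changes the reaction energy of the trifluoromethyl member by -16.3 kcal/mol and that of the fluoro member by -16.3 kcal/mol: the difference stays at -4.0 kcal/mol, the same to the tenth.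

For 365 pairs from 285 reactions of the class, 0.4 kcal/mol is the median size of a difference's change, 16.4 kcal/mol that of a reaction energy's shift; in eight pairs out of ten the change is 0.8 kcal/mol or less; of 269 pairs with a lower member in electronic energy, that member is still the lower in free energy in 248, the other one in none, and the call is too close in 21; this pair is part of that count.

On a further pair from this class, the difference in electronic energy serves as the estimate in free energy, to within 0.8 kcal/mol eight times out of ten; the lower member stays the lower in 248 of 269 pairs that can be ranked; one reaction energy alone shifts by 16.4 kcal/mol in the median, at least double the 0.4 kcal/mol of a difference; agreement between the two settings is counted; the accuracy of the harmonic treatment is a separate matter.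

In this pair the difference is the same to the tenth at both settings, within the rule's 0.8 kcal/mol; and the fluoro member keeps the lower reaction energy from electronic energy to free energy.

How often such an estimate holds was counted on some computed cases of the class; for further cases it may hold less often.

With the geometries unchanged, a better level, ωB97M-V/def2-TZVP, gives electronic reaction energies of +17.5 kcal/mol for the trifluoromethyl member and +15.9 kcal/mol for the fluoro member.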